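`COC(C[S:5]C)OC.C=C[CH2:1][Br:8]`

The sulfur atom S5 of `COC(CSC)OC` carries a methyl group and a methylene group, and that methylene group is joined to a carbon bearing two methoxy groups. In `C=C[CH2:1][Br:8]`, C1 is a methylene carbon that bears the bromine Br8 and stands next to a carbon-carbon double bond. The step as drawn is `COC(C[S:5]C)OC.C=C[CH2:1][Br:8]>>C=C[CH2:1][S@@+:5](C)CC(OC)OC.[Br-:8]`. S5-C1 forms and C1-Br8 breaks, and two neutral molecules give a sulfonium cation and a bromide anion. The step drawn here, read from left to right, is a bimolecular alkylation of a sulfide by an alkyl halide to a sulfonium salt.

From the structures, the double bond next to C1 should stabilise the transition state and should lower the barrier. The two methoxy groups should temper the sulfur only slightly. Sulfur should remain a soft nucleophile, and bromide should be a good leaving group. One would expect a barrier of the usual size for a sulfide and an allylic bromide. The forecaster reasoned that the reaction energy would depend strongly on solvation, since neutral reactants would give a cation and an anion. The polar medium should stabilise the ions only in part, and the forecaster concluded that the products would lie above the reactants.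

Energies are given in electronic energy at ωB97M-V/def2-TZVP//B3LYP-D3(BJ)/ma-def2-SVP (with p functions on hydrogen) in a conductor-like polarizable continuum model of acetonitrile, unless something else is named, and a barrier is counted from the separated molecules; the geometries were optimised in that medium too. On that footing, the calculation finds a 14.8 kcal/mol barrier in electronic energy above the separated molecules at ωB97M-V/def2-TZVP//B3LYP-D3(BJ)/ma-def2-SVP (with p functions on hydrogen) in a conductor-like polarizable continuum model of acetonitrile. The blind forecast of 17.0 kcal/mol for the barrier in electronic energy above the separated molecules at ωB97M-V/def2-TZVP//B3LYP-D3(BJ)/ma-def2-SVP (with p functions on hydrogen) in a conductor-like polarizable continuum model of acetonitrile lies 2.2 kcal/mol over the calculated value.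

That number is one of several for the same saddle point. Zero-point energy is the vibrational energy that a molecule keeps even in its lowest vibrational state. With that term included, the saddle point stands at a 15.0 kcal/mol barrier in electronic energy with zero-point energy above the separated molecules at ωB97M-V/def2-TZVP//B3LYP-D3(BJ)/ma-def2-SVP (with p functions on hydrogen) in a conductor-like polarizable continuum model of acetonitrile. Going from electronic energy to electronic energy with zero-point energy at B3LYP-D3(BJ)/ma-def2-SVP (with p functions on hydrogen) in a conductor-like polarizable continuum model of acetonitrile moves the barrier, counted from the separated molecules, by 0.2 kcal/mol, which counts as about the same. The next kind of energy is enthalpy, with a 15.3 kcal/mol barrier in enthalpy above the separated molecules at ωB97M-V/def2-TZVP//B3LYP-D3(BJ)/ma-def2-SVP (with p functions on hydrogen) in a conductor-like polarizable continuum model of acetonitrile. Going from electronic energy to enthalpy at B3LYP-D3(BJ)/ma-def2-SVP (with p functions on hydrogen) in a conductor-like polarizable continuum model of acetonitrile moves the barrier, counted from the separated molecules, by 0.5 kcal/mol, which counts as about the same.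

The free energy comes next, and its harmonic form gives a 26.1 kcal/mol barrier in free energy (harmonic, 1 atm) above the separated molecules at ωB97M-V/def2-TZVP//B3LYP-D3(BJ)/ma-def2-SVP (with p functions on hydrogen) in a conductor-like polarizable continuum model of acetonitrile. Going from electronic energy to free energy (harmonic, 1 atm) at B3LYP-D3(BJ)/ma-def2-SVP (with p functions on hydrogen) in a conductor-like polarizable continuum model of acetonitrile raises the barrier, counted from the separated molecules, by 11.4 kcal/mol. The treatment of the low modes gives a further value, a 27.5 kcal/mol barrier in free energy (low modes after Grimme, 1 atm) above the separated molecules at ωB97M-V/def2-TZVP//B3LYP-D3(BJ)/ma-def2-SVP (with p functions on hydrogen) in a conductor-like polarizable continuum model of acetonitrile. The standard state can be changed as well. The harmonic form then gives a 24.2 kcal/mol barrier in free energy (harmonic, 1 M) above the separated molecules at ωB97M-V/def2-TZVP//B3LYP-D3(BJ)/ma-def2-SVP (with p functions on hydrogen) in a conductor-like polarizable continuum model of acetonitrile, and the Grimme treatment gives a 25.7 kcal/mol barrier in free energy (low modes after Grimme, 1 M) above the separated molecules at ωB97M-V/def2-TZVP//B3LYP-D3(BJ)/ma-def2-SVP (with p functions on hydrogen) in a conductor-like polarizable continuum model of acetonitrile.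

The method can be varied on fixed structures. Keeping the structures of the saddle point and of the minima on both sides as B3LYP-D3(BJ)/ma-def2-SVP (with p functions on hydrogen) gave them, the barrier in electronic energy above the separated molecules in a conductor-like polarizable continuum model of acetonitrile is 5.9 kcal/mol at B3LYP-D3(BJ)/ma-def2-SVP (with p functions on hydrogen), 15.0 kcal/mol at M06-2X/def2-TZVP, 10.8 kcal/mol at PBE0-D3(BJ)/def2-TZVP and 14.8 kcal/mol at ωB97M-V/def2-TZVP.

The medium can be varied on fixed structures too. Going from the gas phase to a conductor-like polarizable continuum model of dichloromethane at B3LYP-D3(BJ)/ma-def2-SVP (with p functions on hydrogen), both on the geometries optimised in a conductor-like polarizable continuum model of acetonitrile, in electronic energy, lowers the barrier, counted from the separated molecules, by 7.6 kcal/mol. Going from the gas phase to a conductor-like polarizable continuum model of acetonitrile at B3LYP-D3(BJ)/ma-def2-SVP (with p functions on hydrogen), both on the geometries optimised in a conductor-like polarizable continuum model of acetonitrile, in electronic energy, lowers the barrier, counted from the separated molecules, by 8.7 kcal/mol. Going from the gas phase to a conductor-like polarizable continuum model of water at B3LYP-D3(BJ)/ma-def2-SVP (with p functions on hydrogen), both on the geometries optimised in a conductor-like polarizable continuum model of acetonitrile, in electronic energy, lowers the barrier, counted from the separated molecules, by 8.9 kcal/mol.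

What remains is where the step leads. The path has a reaction energy of -10.5 kcal/mol in electronic energy between the minima at the two ends of the path at ωB97M-V/def2-TZVP//B3LYP-D3(BJ)/ma-def2-SVP (with p functions on hydrogen) in a conductor-like polarizable continuum model of acetonitrile. The path also shows a reaction energy of -10.5 kcal/mol in electronic energy between the minima at the two ends of the path at B3LYP-D3(BJ)/ma-def2-SVP (with p functions on hydrogen) in a conductor-like polarizable continuum model of acetonitrile. The step has a reaction energy of -6.8 kcal/mol in electronic energy between the separate, relaxed molecules of the two sides at ωB97M-V/def2-TZVP//B3LYP-D3(BJ)/ma-def2-SVP (with p functions on hydrogen) in a conductor-like polarizable continuum model of acetonitrile. The blind forecast of 6.0 kcal/mol for the reaction energy in electronic energy between the separate, relaxed molecules of the two sides at ωB97M-V/def2-TZVP//B3LYP-D3(BJ)/ma-def2-SVP (with p functions on hydrogen) in a conductor-like polarizable continuum model of acetonitrile lies 12.8 kcal/mol over the calculated value.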